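`C[C:3]1(C)[CH:6]=[C:2](C2OCCO2)[CH:7]=[CH:5][S:8]1>>C[C:3](C)=[CH:6]/[C:2](C1OCCO1)=[CH:7]\[CH:5]=[S:8]`

`C[C:3]1(C)[CH:6]=[C:2](c2cc(F)cc(F)c2)[CH:7]=[CH:5][S:8]1>>C[C:3](C)=[CH:6]/[C:2](c1cc(F)cc(F)c1)=[CH:7]\[CH:5]=[S:8]`

Each of the two reactions drawn here, read from left to right, is a six-electron ring opening of a 2H-thiopyran, in which the bond from sulfur to the saturated ring carbon breaks, to an open-chain thiocarbonyl compound with a cis middle double bond.

What stays the same in both reactions is the ring and everything that happens to it. Each reactant is a six-membered ring of one sulfur and five carbons. Taken in turn from sulfur, S8 is bonded to C3, a saturated carbon bearing two methyl groups; C3 is joined to C6, C6 is double-bonded to C2, C2 is joined to C7, C7 is double-bonded to C5, and C5 is joined to S8. S8-C3 breaks and the ring opens, and the drawing shows no bond forming between atoms that were unconnected. Along the chain, C3-C6, C2-C7 and S8-C5 each rise to a double bond, while C6-C2 and C7-C5 each drop to a single bond.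

The one group that is changed sits on C2. In the 1,3-dioxolan-2-yl member it is a saturated ring with two oxygens, attached through the carbon between them; in the 3,5-difluorophenyl member it is a benzene ring with a fluorine at each meta position. C2 stands directly across the ring from S8. It is no end of S8-C3, yet both of its ring bonds, C6-C2 and C2-C7, change order. Each product is an open chain, running from the two methyl groups on C3 to a thiocarbonyl end at C5 and S8, with the changed group still on C2.

Gaps of 1.0 kcal/mol or less are left uncalled; for either member a barrier is the height above the reactant at its lowest located minimum; one set of geometries, from B3LYP-D3(BJ)/def2-SVP, serves both levels; every barrier below is an electronic energy in the gas phase.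

The 1,3-dioxolan-2-yl member's barrier stands at 30.5 kcal/mol and the 3,5-difluorophenyl member's at 28.8 kcal/mol at M06-2X/def2-TZVP; between the two lies a gap of 1.7 kcal/mol, the 3,5-difluorophenyl member being the lower.

At ωB97M-V/def2-TZVP, the 1,3-dioxolan-2-yl member has a barrier of 31.9 kcal/mol and the 3,5-difluorophenyl member one of 30.2 kcal/mol; the 3,5-difluorophenyl member's is the lower by 1.7 kcal/mol.

The change from M06-2X/def2-TZVP to ωB97M-V/def2-TZVP moves the 1,3-dioxolan-2-yl member's barrier by +1.4 kcal/mol and the 3,5-difluorophenyl member's by +1.4 kcal/mol: taken as the 3,5-difluorophenyl member's barrier less the 1,3-dioxolan-2-yl member's, the gap is -1.7 kcal/mol before the change and after, the same to the tenth.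

Across 263 counted pairs of 242 reactions in this class, the same change of level moves a barrier by 1.2 kcal/mol in the median and a pair's gap by 0.2 kcal/mol, sizes without sign; eight of ten gaps move by 0.4 kcal/mol or less; 154 of the pairs have a gap that is called at M06-2X/def2-TZVP: at ωB97M-V/def2-TZVP the order is kept in 148 of these, turned round in none and too close to call in 6; this pair is among those counted.

As for a further pair of this class, the estimate of the gap at ωB97M-V/def2-TZVP is the gap at M06-2X/def2-TZVP, to within 0.4 kcal/mol in eight cases of ten; against a gap's 0.2 kcal/mol, a barrier's own median move is 1.2 kcal/mol: twice as much or more; none of these numbers says how accurate either level is.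

Here the gap moves by 0.0 kcal/mol, which is within the allowance of 0.4 kcal/mol; and the order stands: the lower barrier is the 3,5-difluorophenyl member's at M06-2X/def2-TZVP and at ωB97M-V/def2-TZVP.

How often such an estimate holds was counted on some computed cases of the class; for further cases it may hold less often.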